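Question: which bonds have to be made and broken in `C[C:4]([CH3:1])=[C:5](C)[N-:10][N+:7]#[C:9]c1ccc(Br)cc1>>C[C:4](=[CH2:1])/[C:5](C)=[N:10]\[N:7]=[CH:9]\c1ccc(Br)cc1`, and what stands on each side of the step?

The bond to be made is H1-C9, and the bond to be broken is H1-C1. The step drawn here, read from left to right, is a [1,6] shift of hydrogen from a methyl group, cis to the dipole on the far carbon of the vinyl group, to the nitrile carbon of an N-vinyl nitrile imine, giving an azine. This shift is one of two rival steps of this nitrile imine, and this calculation does not show it to beat the other, ring closure to a 4H-pyrazole.

On the reactant side stands the nitrile imine `C[C:4]([CH3:1])=[C:5](C)[N-:10][N+:7]#[C:9]c1ccc(Br)cc1`, a neutral molecule drawn with a negative charge on N10 and a positive charge on N7. On the product side stands the azine `[CH2:1]=[C:4](C)/[C:5](C)=[N:10]\[N:7]=[CH:9]\c1ccc(Br)cc1`, drawn with no formal charges. H1 is one of three hydrogens on C1, the carbon of a methyl group, and C1 is a methylene end with two hydrogens on the product side. C4 carries a second methyl group, which keeps all its hydrogens. C9 has no hydrogen on the reactant side; its one substituent beyond N7 is a phenyl ring with bromine para to C9, and on the product side the former H1 stands on C9 beside that ring. H1 thus starts and finishes at the two ends of a chain of six heavy atoms. C1-C4 rises to a double bond, C4-C5 drops to a single bond, and C5-N10 rises to a double bond. N7-C9 is drawn triple on the reactant side and double on the product side. The product is drawn with C4 and N7 cis across C5-N10, and with H1 cis to N10 across N7-C9.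

For both reaction energies the reactant side's energy is taken off the product side's: a difference between the reactant and the product, each at its lowest located minimum; geometries, harmonic frequencies and energies are all computed at B3LYP-D3(BJ)/def2-SVP in the gas phase; the class is one in which one molecule becomes another; each species counts as an ideal gas at 1 atm, 298.15 K; what is called the entropy term is minus the temperature times the change of entropy: plus where entropy is lost, minus where it is gained. This step's reaction energy: -21.7 kcal/mol in electronic energy, -19.1 kcal/mol in free energy; the correction is +2.6 kcal/mol. Of this correction +0.2 kcal/mol is zero-point energy and thermal enthalpy and +2.4 kcal/mol the entropy term. Leaving the class aside and counting all 17,607 computed steps in which one molecule becomes another, none larger than 26 non-hydrogen atoms, +0.1 kcal/mol is the median correction, and from -1.6 kcal/mol to +3.1 kcal/mol lie four in five; so the rule by the count of molecules reads, for a step of no known class: its electronic reaction energy unchanged, with 3.0 kcal/mol as the margin. Counting this class alone, 99 steps give a median correction of +1.4 kcal/mol, four in five between +0.6 kcal/mol and +2.5 kcal/mol; this step lies over that range. For a further step of the class: add 1.4 kcal/mol to its electronic reaction energy to obtain the one in free energy; margin 1.1 kcal/mol, that range's farthest reach from its median, which covers at least four in five of the counted steps; what the margin covers is the correction's spread, not the error of a reaction energy; the class's margin, 1.1 kcal/mol, is more than half of its median correction's 1.4 kcal/mol: the class's rule tells the sign of the correction rather than its size. This step by the count of molecules: -21.7 kcal/mol unchanged, against -19.1 kcal/mol from the calculation, a gap of 2.6 kcal/mol, inside the count's margin of 3.0 kcal/mol. With the class's median instead, -21.7 kcal/mol plus 1.4 kcal/mol makes -20.3 kcal/mol, 1.2 kcal/mol away from the computed -19.1 kcal/mol, outside the class's margin of 1.1 kcal/mol; of the two the class's rule lands nearer. With the geometries unchanged, a better level, ωB97M-V/def2-TZVP, gives this step an electronic reaction energy of -30.1 kcal/mol.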